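Look at the board. `N#Cc1[nH]c[cH:4][n:7]1>>[N-]=C=C1NC=[C+:4][NH:7]1` is the first reaction, and `C[O:2][C@:1](C)(N)[CH2:3][CH2:11]C>>C[O:2][CH2:3][C@:1](C)(N)[CH2:11]C` is the second reaction. They share no molecule, and you will read each one off its drawing, atom by atom, and only then meet what the calculation finds for it.

Start with the first reaction. What goes in is `N#Cc1[nH]c[cH:4][n:7]1`, a single molecule built on a ring of five atoms, three carbons and two nitrogens. One ring carbon sits between the two nitrogens and bears a cyano group. One of the nitrogens carries a hydrogen; the other one, N7, carries none. The remaining two ring carbons each carry one hydrogen. The one next to N7 is C4, and its hydrogen is H4. Count with me: three bonds to hydrogen in the whole molecule, one on nitrogen and two on carbon.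

Which bonds change? Two of them. C4-H4 breaks and N7-H4 forms. C4 and N7 are direct neighbours in the ring. H4 moves from one atom to the atom beside it, and every other atom keeps the partners it had. What comes out is `[N-]=C=C1NC=[C+:4][NH:7]1`. Both ring nitrogens now carry a hydrogen. C4 carries none and is drawn with a formal positive charge. The former cyano group is drawn as a chain of two double bonds that ends in a nitrogen with a formal negative charge. The ring still has five atoms, and you still have one molecule in your hands.

The level is ωB97M-V/def2-TZVP on geometries from B3LYP-D3(BJ)/def2-SVP in the gas phase throughout; each barrier is counted from the minimum at the reactant end of the path. A frequency calculation at B3LYP-D3(BJ)/def2-SVP gives the zero-point and thermal terms; the temperature is 298.15 K. The first reaction's barrier in kcal/mol: electronic energy 89.4; with zero-point energy 85.2; enthalpy 85.3; free energy (harmonic, 1 atm) 85.1; free energy (low modes after Grimme, 1 M) 85.1.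

Now the second reaction. What goes in is `C[O:2][C@:1](C)(N)[CH2:3][CH2:11]C`, an open chain. Its centre is C1, a carbon with four different groups: a methoxy group bound through O2, a methyl group, an amino group and a propyl chain. The propyl chain starts at the methylene C3, goes on to the methylene C11 and ends in a methyl group. Count the bonds to hydrogen here too: three in the methoxy group, three in the methyl group on C1, two in the amino group, two on C3, two on C11 and three at the end of the chain, fifteen by my count.

Four bonds change. C1-O2 breaks and C3-O2 forms; the methoxy group leaves C1 and lands on C3. C3-C11 breaks and C1-C11 forms; the ethyl end of the chain leaves C3 and lands on C1. The bond between C1 and C3 stays, and the two groups trade places across it. The reacting atoms C1, O2, C3 and C11 form a ring of four atoms at the saddle point. Every one of the four is carbon or oxygen, and each hydrogen stays on the atom that held it. What comes out is `C[O:2][CH2:3][C@:1](C)(N)[CH2:11]C`: C1 still bears the methyl group and the amino group, and now an ethyl group and a methoxymethyl group as well.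

The second reaction's barrier in kcal/mol: electronic energy 93.0; with zero-point energy 88.0; enthalpy 89.0; free energy (harmonic, 1 atm) 86.5; free energy (low modes after Grimme, 1 M) 86.8. Moving the standard state from 1 atm to 1 M leaves both free-energy barriers as they are: in each reaction one species goes in and one saddle point comes out. What is left of the last step once the standard state is set aside, 0.0 in the first reaction and +0.3 kcal/mol in the second, is the low modes' treatment after Grimme.

Put the two drawings next to each other. The first reaction has a ring with a cyano group on it, and its product is drawn with two formal charges; the second reaction has a saturated chain with an ether oxygen and an amino group, and its product is drawn uncharged. In one a single atom moves to a neighbour, with two bonds changing; in the other two groups swap, with four bonds changing. In both, the product has the very atoms of the reactant, joined differently. The molecules differ in their count of atoms, in their count of bonds to hydrogen and in much else. For the hydrogen and for the count of molecules, one or more of the bonds that form or break in the first reaction end at a hydrogen atom, in the second reaction none does; both start from one molecule and end as one.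

With the hydrogen shift set beside the swap of groups, the second reaction's barrier is the higher in both: by 3.6 kcal/mol in electronic energy and by 1.7 kcal/mol in free energy (low modes after Grimme, 1 M), a gap narrower by 1.9 kcal/mol. Zero-point energy shifts the second reaction's barrier by -5.0 and the first reaction's by -4.2 kcal/mol; 0.8 kcal/mol lies between the two steps, and the lower one is the second reaction's. Count the bonds to hydrogen off the drawings again, and you find that the first reaction has three modes above 2,500 cm-1 in the reactant and two at the saddle point; the second has fifteen and fifteen; in both the first count equals the number of bonds to hydrogen atoms. In the calculation the modes above 2,500 cm-1 move the first reaction's barrier by -4.7 and the second's by -0.3 kcal/mol: the first reaction's part is the lower by 4.4 kcal/mol; all other modes together move the first's by +0.5 and the second's by -4.7 kcal/mol. Seen as a pair of a hydrogen shift and a swap of groups, the zero-point step is not the lower where a hydrogen is among the atoms whose bonds form or break: against the run of pairs of this kind, of which 79 in 100 show it. And among its own kind? For the shift from carbon to nitrogen, -4.2 kcal/mol is the first reaction's zero-point step; the 624 reactions from one molecule, where a hydrogen goes from carbon to nitrogen, have a median of -3.9, with the first tenth at -4.9 and the last at -3.1 kcal/mol: it lies between the two tenths. Turning to the swap through the ring of four, among the 2,894 reactions from one molecule with no hydrogen among the atoms whose bonds form or break, whose changing bonds close a ring of four, the zero-point step has a median of -1.9 and its first and last tenth at -3.3 and -0.8 kcal/mol: the second reaction's, -5.0 kcal/mol, lies below the first.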